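`CC(C)(C)/[CH:4]=[CH:1]/[CH2:2][Si:7](F)(F)F>>CC(C)(C)[C@H:4]([CH:1]=[CH2:2])[Si:7](F)(F)F`

`F[Si:7](F)(F)[CH2:2]/[CH:1]=[CH:4]/c1cccnc1>>F[Si:7](F)(F)[C@@H:4](c1cccnc1)[CH:1]=[CH2:2]`

The pair shown is made of two reactions of a single class: each time, from left to right as drawn, a 1,3-silyl shift of an allylsilane.

Both reactions are built on the same three-carbon chain, C2, C1 and C4, and the same trifluorosilyl group, a silicon Si7 carrying three fluorines. On the left-hand side, in the tert-butyl member and the 3-pyridyl member alike, Si7 is attached to the methylene carbon C2, and C1 and C4 are joined by a double bond. On the right-hand side, Si7 is attached to C4, and C2 is the methylene end of a terminal double bond to C1. The Si7-C4 bond forms and the Si7-C2 bond breaks. C2-C1 rises to a double bond and C1-C4 drops to a single bond.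

The one group that is changed is the substituent on C4. In the tert-butyl member, it is a carbon bearing three methyl groups. The group in the 3-pyridyl member is a six-membered ring with one nitrogen, joined through a ring carbon that has one other carbon between it and the nitrogen. In both members, this group stands directly on C4, an atom whose bonds change, on each side of the reaction. On the left, C1 lies between C4 and C2. On the right, the group shares C4 with Si7.

Both reaction energies are defined alike: the difference between the reactant and the product, each at its lowest located minimum, with the left-hand side subtracted; reaction energies are ranked with their signs, the more negative being the lower, and not ranked at 1.0 kcal/mol or less apart; neither the kind of energy nor the level changes: each number is an electronic reaction energy at B3LYP-D3(BJ)/def2-SVP; in the solvent model no structure is relaxed again: reactants and products stand as optimised in the gas phase.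

In the gas phase, 2.1 kcal/mol is computed as the reaction energy of the tert-butyl member, 6.0 kcal/mol as that of the 3-pyridyl member; the difference comes to 3.9 kcal/mol, and the lower value belongs to the tert-butyl member.

The tert-butyl member has a reaction energy of 2.2 kcal/mol in a conductor-like polarizable continuum model of acetonitrile, the 3-pyridyl member one of 6.9 kcal/mol: a difference of 4.7 kcal/mol, and the tert-butyl member lies lower.

Subtracting the tert-butyl member's reaction energy from the 3-pyridyl member's gives the energy of a formal exchange: the 3-pyridyl member's reaction forwards, the tert-butyl member's backwards.

On going from the gas phase to the conductor-like model of acetonitrile the reaction energy of the tert-butyl member shifts by +0.1 kcal/mol, the one of the 3-pyridyl member by +0.9 kcal/mol; with its sign, the difference is +3.9 kcal/mol before and +4.7 kcal/mol after the change, 0.8 kcal/mol apart.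

For 253 counted pairs from 195 reactions of the class, one reaction energy shifts by 0.1 kcal/mol and a pair's difference by 0.2 kcal/mol (median sizes); in eight pairs out of ten the difference changes by 0.5 kcal/mol at most; a lower member is named in the gas phase in 141 pairs; in the conductor-like model of acetonitrile that member stays lower in 130, gives way in none, and the call is too close in 11; this pair is one of the pairs counted for the class.

For a pair of the class that was not counted, the difference in the gas phase is kept as the estimate in the conductor-like model of acetonitrile, with 0.5 kcal/mol either way covering eight cases out of ten; the ranking is kept in 130 of 141 ranked pairs; in this class one reaction energy alone shifts no more than a difference changes: 0.1 kcal/mol against 0.2 kcal/mol in the median; what is measured is the change of medium, not the error of the continuum model.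

This pair's own difference changes by 0.8 kcal/mol between the two settings, outside the rule's 0.5 kcal/mol; and the tert-butyl member keeps the lower reaction energy from the gas phase to the conductor-like model of acetonitrile.

How often such an estimate holds was counted on some computed cases of the class; for further cases it may hold less often.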